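Student: When `C[C@H:5](OC(F)(F)F)[C:4](=O)[CH:6]=[N+:8]=[N-:3]` loses dinitrogen and C5 moves across to C6, how high is the barrier, and what does the transition state look like?

Tutor: On seeing the structures, the forecaster thought that the departure of dinitrogen should lead the whole change. Before we follow that thought, read the drawing with me. C5 carries a methyl group and a trifluoromethoxy group, and it is bonded to the carbonyl carbon C4. C4 is bonded to C6, which carries a hydrogen and the diazo nitrogens N8 and N3. In the product `C[C@@H:5]([CH:6]=[C:4]=O)OC(F)(F)F`, C5 sits on C6, and C4 is the central carbon of the cumulated chain, with the two nitrogens gone as `[N:8]#[N:3]`. So C5-C6 forms, while C5-C4 and C6-N8 break, C4-C6 rises to a double bond, and N8-N3 rises to a triple bond.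

Now back to the forecaster's reasoning. The forecaster reasoned that C6-N8 was the weak link, and that its cleavage would create an electron-poor carbon to pull the migrating group across. On that picture, C5-C4 should begin to stretch only once the nitrogen was on its way out. The forecaster judged that a secondary carbon should migrate reasonably well. It reasoned that the trifluoromethoxy group would slow the migration somewhat, since that group should withdraw electrons by induction. The forecaster expected the loss of dinitrogen and the formation of the cumulene to make the step strongly exergonic, and it concluded that the transition state should be early. From these thoughts the forecaster guessed one figure for the barrier and one length each for C6-N8 and C5-C4 at the transition state.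

Let us leave the forecast there and go to the calculation, taking the bonds one at a time. The bond at the carbonyl carbon starts with a C5-C4 distance of 1.54 Å at the reactant end of the path. The optimised saddle point has a C5-C4 distance of 1.65 Å at the transition state. The forecast of 1.65 Å for C5-C4 is exactly the calculated value and counts as a hit.

Next comes the bond to the diazo nitrogen, which starts with a C6-N8 distance of 1.31 Å at the reactant end of the path. The saddle point has a C6-N8 distance of 2.13 Å at the transition state. The forecast of 1.85 Å for C6-N8 is 0.28 Å shorter than the calculated value.

The third bond is the new one, and the calculation has a C5-C6 distance of 2.23 Å and then a C5-C6 distance of 1.50 Å at the product end of the path.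

We turn now to a second measure. By bond order is meant the Wiberg bond order in the IAO basis, by charge the IAO charge, at B3LYP-D3(BJ)/def2-SVP. The saddle point has C6-N8 with a bond order of 0.24 at the transition state and C5-C4 with a bond order of 0.71, along with C5-C6 with a bond order of 0.18. Now put each of these on its own scale from reactant to product. C6-N8 has made 82% of its change in bond order. C5-C4 has made 23% of its change in bond order. C5-C6 has made 18% of its change in bond order. The three forming and breaking bonds have made 41% of their change in bond order on average, and the calculation adds a synchronicity of 0.50 at the transition state. As for where the saddle point stands on the path, the blind forecast that the transition state would be early does not hold: this is a central transition state. C6-N8 is further along than C5-C4 at the transition state, and at the transition state, C5-C6 is less advanced than C6-N8. Along the path the bonds change in one stage.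

One atom is worth a look as well, the nitrogen bound to C6: the calculation places N8 with a charge of 0.26 e at the reactant end of the path and N8 with a charge of 0.03 e at the transition state.

That leaves the energy, and the convention comes with it: what follows is free energy (low modes after Grimme, 1 M) at ωB97M-V/def2-TZVP on geometries from B3LYP-D3(BJ)/def2-SVP in the gas phase wherever nothing else is named, with each barrier counted from the reactant at its lowest located minimum. For the step as a whole, the calculation has a reaction energy of -45.2 kcal/mol in free energy (low modes after Grimme, 1 M) between the separate, relaxed molecules of the two sides at ωB97M-V/def2-TZVP//B3LYP-D3(BJ)/def2-SVP in the gas phase. Two continuum media give a view of the surroundings. Going from the gas phase to a conductor-like polarizable continuum model of acetonitrile at B3LYP-D3(BJ)/def2-SVP, in electronic energy, lowers the barrier, counted from the reactant at its lowest located minimum, by 1.9 kcal/mol. Going from the gas phase to a conductor-like polarizable continuum model of toluene at B3LYP-D3(BJ)/def2-SVP, in electronic energy, moves the barrier, counted from the reactant at its lowest located minimum, by 0.9 kcal/mol, which counts as about the same. Now the barrier itself, across the functionals: on the geometries optimised at B3LYP-D3(BJ)/def2-SVP, the saddle point's and those of the minima on both sides, the barrier in free energy (low modes after Grimme, 1 M) above the reactant at its lowest located minimum in the gas phase comes to 44.8 kcal/mol at B3LYP-D3(BJ)/def2-SVP, 39.1 kcal/mol at M06-2X/6-311+G(d,p), 39.7 kcal/mol at M06-2X/def2-TZVP, 44.0 kcal/mol at PBE0-D3(BJ)/def2-TZVP and 36.0 kcal/mol at ωB97M-V/def2-TZVP. The blind forecast of 29.0 kcal/mol for the barrier in free energy (low modes after Grimme, 1 M) above the reactant at its lowest located minimum at ωB97M-V/def2-TZVP//B3LYP-D3(BJ)/def2-SVP in the gas phase lies 7.0 kcal/mol under the calculated value.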